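The bonds to be made and broken are named by their atom labels in the step `C=[CH:8][CH2:5][NH:9][CH:2]=O>>[NH:9]=[CH2:5].C=[CH:8][CH:2]=O`. The steps classed with this one are steps that start from one molecule, taken from two public data sets and computed anew; they share one pattern of bonds with it: a carbon-carbon bond forms, a carbon-carbon bond breaks, a carbon-nitrogen bond breaks and a carbon-nitrogen single bond becomes a double bond. For the class it counts which bonds change and which of them share an atom, nothing else in the molecule; no member has more than 10 non-hydrogen atoms. The bond C2-C8 has to form, C5-C8 and N9-C2 have to break, and C5-N9 rises to a double bond. The reactant `C=[CH:8][CH2:5][NH:9][CH:2]=O` is a formamide with an allyl group on its nitrogen, an open chain with no ring as drawn. N9 stands between C5 and C2 and bears one hydrogen. C2 is the formyl carbon, with one hydrogen and a doubly bonded oxygen. C5 is a methylene carbon linking N9 to C8. C8 bears one hydrogen and a double bond to the terminal methylene carbon. At the saddle point the reacting atoms form a ring of four atoms: C2, C8, C5 and N9. One molecule gives two. One product is `[CH2:5]=[NH:9]`, the imine of formaldehyde, in which C5 bears two hydrogens and a double bond to N9, and N9 bears one hydrogen. The other is `C=[CH:8][CH:2]=O`, an enal, in which the new bond C2-C8 joins the formyl carbon directly to the vinyl carbon. Counted from the minimum at the reactant end of the path: electronic energies, gas phase, geometries from B3LYP-D3(BJ)/def2-SVP throughout. The barrier of this step: 95.0 kcal/mol at B3LYP-D3(BJ)/def2-SVP; 95.9 kcal/mol at ωB97M-V/def2-TZVP; the move, +0.9 kcal/mol. The 162 steps of its class computed alike show +2.0 kcal/mol in the median for that change, eight of ten between -2.4 kcal/mol and +4.5 kcal/mol: this step lies inside that span. Here the allowance outweighs the class's median move, +2.0 kcal/mol; take the barrier at B3LYP-D3(BJ)/def2-SVP of a next step computed alike and add the median of its class; the barrier at ωB97M-V/def2-TZVP should lie within 4.4 kcal/mol of that: in the class itself that held for eight of ten or more of the steps. If nothing is added, this step's barrier at B3LYP-D3(BJ)/def2-SVP is 0.9 kcal/mol off the one at ωB97M-V/def2-TZVP; with the median added the sum reads 97.0 kcal/mol and misses by 1.1 kcal/mol: within the allowance; here the barrier at B3LYP-D3(BJ)/def2-SVP taken as it is lies nearer than the sum. This step is one of the 162 steps counted.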